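On the reactant side of `CO/[C:2](=[N:1]\C)[N-:4][N+:9]#[C:8]c1ccccc1>>CO[c:2]1[n:1](C)[c:8](-c2ccccc2)[n:9][n:4]1`, C2 carries a methoxy group, C8 carries a phenyl group, and a methyl group sits on N1, the imine nitrogen attached to C2. The step drawn here, read from left to right, is a ring closure of an N-imidoyl nitrile imine to a 4H-1,2,4-triazole. The reactant is an open-chain molecule, neutral overall, in which a backbone of five atoms runs N1, C2, N4, N9, C8. It carries two formal charges: minus on N4 and plus on N9. One end of this backbone, N1, is double-bonded to C2; the other end, C8, is triple-bonded to N9. The product is a neutral five-membered ring of two carbon atoms and three nitrogen atoms, and none of its atoms carries a formal charge. The one new bond is C8-N1, which joins the two ends of the backbone and closes the ring. No link between two atoms is gone on the product side; what differs elsewhere is the order of the bonds as drawn. With the product written in localised bonds, C2-N1 drops to a single bond, N4-C2 rises to a double bond, and C8-N9 is a double bond in place of a triple bond. N1 and C8 each have two neighbours in the reactant and three in the product. The new bond places the nitrogen with the methyl group directly next to the carbon with the phenyl group. Each reaction energy is the difference between the reactant and the product, each at its lowest located minimum: what the product side has, less what the reactant side has; geometries, harmonic frequencies and energies are all computed at B3LYP-D3(BJ)/def2-SVP in the gas phase; the class is one in which one molecule becomes another. A correction of +2.5 kcal/mol leads from this step's reaction energy of -50.5 kcal/mol in electronic energy to -48.0 kcal/mol with zero-point energy. Zero-point energy is what vibrations hold even at absolute zero, and the correction is its change from the reactant side to the product side; no molecule is gained or lost here, so the correction reflects stiffer or softer vibrations, not more or fewer of them. Whatever the class, over 17,607 computed steps in which one molecule becomes another, the largest with 26 non-hydrogen atoms, the median correction is 0.0 kcal/mol, four in five from -0.9 kcal/mol to +1.9 kcal/mol; so the rule by the count of molecules reads, for a step of no known class: its electronic reaction energy unchanged, with 1.9 kcal/mol as the margin. Narrowed to this class (65 counted steps) the median correction is +2.4 kcal/mol and four in five fall between +2.1 kcal/mol and +2.7 kcal/mol; the step told here stands inside that range. With the class known, add 2.4 kcal/mol to a further step's electronic reaction energy to get the one with zero-point energy, with a margin of 0.3 kcal/mol, and at least four in five of the counted corrections lie that near the median; a margin here is on the correction alone, not on the reaction energy's own accuracy. On this step the rule by the count of molecules adds nothing: -50.5 kcal/mol against -48.0 kcal/mol computed, 2.5 kcal/mol apart, outside the count's margin of 1.9 kcal/mol. With the class's median instead, -50.5 kcal/mol plus 2.4 kcal/mol makes -48.1 kcal/mol, 0.1 kcal/mol away from the computed -48.0 kcal/mol, inside the class's margin of 0.3 kcal/mol; on this step the class's rule is the closer of the two. On the same geometries the more reliable ωB97M-V/def2-TZVP gives this step an electronic reaction energy of -58.2 kcal/mol.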